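In `C=[C:5](N)[O:7][C:1](=[O:8])[N:2](C)C>>C=[C:5](N)[N:2](C)C.[O:8]=[C:1]=[O:7]`, N2-C5 forms. C5-O7 breaks, and N2-C1 breaks. Sorted by what happens to the bonds, this step stands with steps that start from one molecule, from two public data sets, recomputed alike, in which likewise a carbon-nitrogen bond forms, a carbon-nitrogen bond breaks, a carbon-oxygen bond breaks and a carbon-oxygen single bond becomes a double bond. In the steps of one class the same bonds change and the same ones share an atom; the members have at most 10 non-hydrogen atoms. The reactant is a carbamate, a single molecule in which O7 links the carbonyl carbon C1 to the alkene carbon C5. C5 carries a methylene group through a carbon-carbon double bond, and it also bears an amino group. C1 holds O8 through a double bond and is joined to N2 through a single bond. N2 bears two methyl groups and no hydrogen. From C5 the chain runs through O7 and C1 to N2, so N2 and C5 stand three bonds apart as drawn. At the saddle point, four of the five labelled atoms, C5, O7, C1 and N2, form a ring, and O8 lies outside it. Two molecules result. One is an alkene in which C5 now bears N2, with its two methyl groups, beside the amino and methylene groups. The other is carbon dioxide, in which C1 bears O7 and O8, and C1-O7 rises to a double bond. The geometries come from B3LYP-D3(BJ)/def2-SVP; the barriers, electronic energies in the gas phase, count from the minimum at the reactant end of the path. Between M06-2X/def2-TZVP and ωB97M-V/def2-TZVP this step's barrier moves by -3.0 kcal/mol: from 57.5 kcal/mol to 54.5 kcal/mol. Over 128 steps of the class, computed alike, that change has a median of -2.5 kcal/mol; its middle eight tenths run from -3.8 kcal/mol to -1.5 kcal/mol: this step lies inside that span. For a next step of this class computed alike, add the class's median to its barrier at M06-2X/def2-TZVP and allow 1.3 kcal/mol either way for the barrier at ωB97M-V/def2-TZVP: the sum lay that near in eight of ten or more of the steps counted. With nothing added this step's barrier at M06-2X/def2-TZVP lies 3.0 kcal/mol from the one at ωB97M-V/def2-TZVP; the class's median brings it to 55.0 kcal/mol, which is 0.5 kcal/mol off: within the allowance. The 128 steps counted include this step.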